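First sight of the structures: `Fc1ccc([N:2]=[N+:4]=[N-:5])cc1.C[C:9]#[C:6]c1ccoc1>>C[c:9]1[n:2](-c2ccc(F)cc2)[n:4][n:5][c:6]1-c1ccoc1`. The forecaster thought of a slow step between two neutral molecules with no catalyst present. As drawn, from left to right, this step is a 1,3-dipolar cycloaddition of an azide to an alkyne. Partner A is `[N-:5]=[N+:4]=[N:2]c1ccc(F)cc1`, which bears N2, N4 and N5, and partner B is `C[C:9]#[C:6]c1ccoc1`, which bears C6 and C9.

I read the drawing before anything else. N2 carries the fluorophenyl ring. C9 carries the methyl group. C6 carries the furan ring. N2-C9 and N5-C6 are the new bonds. The product has a ring of five atoms.

Now I follow the forecaster. It reasoned that the fluorophenyl group should leave the azide fairly ordinary. It reasoned that an alkyne substituted at both ends should react sluggishly. From these two points it expected a barrier typical of a slow thermal reaction.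

Next, the forecaster turned to the two forming bonds. It mistook N5 for the more nucleophilic end, which in an azide is the substituted nitrogen, here N2. It reasoned that C6 should best accept partial negative charge through the furan ring. It expected N5-C6 to be the shorter forming bond at the transition state, with N2-C9 the longer one.

Last, the forecaster inferred an early transition state because both forming bonds should stay long and the step should be strongly exothermic.

I commit to that list and go to the calculation. I start with the saddle point and take one bond at a time. The optimised structure has an N5-C6 distance of 2.15 Å at the transition state. The forecast of 2.15 Å for N5-C6 proved exactly right, which counts as a hit.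

Now the bond at the methyl end. That structure also has an N2-C9 distance of 2.26 Å. The forecast of 2.30 Å for N2-C9 proved 0.04 Å too long, which counts as a hit.

Where do these two bonds end up? The ring in the calculation has an N5-C6 distance of 1.37 Å at the product end of the path and an N2-C9 distance of 1.37 Å.

How far have they come? I need a measure for that. Bond orders are Wiberg bond orders in the IAO basis and charges are IAO charges, at B3LYP-D3(BJ)/def2-SVP. For the new bonds I read a bond order of 0.24 for N2-C9 at the transition state and a bond order of 0.31 for N5-C6. The azide chain keeps a bond order of 1.41 for N2-N4 and a bond order of 2.12 for N4-N5. The alkyne keeps a bond order of 2.40 for C9-C6. N2-C9 has covered 20% of the way to its product bond order, and N5-C6 has covered 24% of the way to its product bond order. N5-C6 and N2-C9 are about equally far along at the transition state. The calculation assigns a synchronicity of 0.90 at the transition state. The path runs in one stage. On average the two forming bonds stand at 22% of their change in bond order at the transition state. The blind forecast that the transition state would be early holds: the transition state is early.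

Energies come now. Here the level is ωB97M-V/def2-TZVP//B3LYP-D3(BJ)/def2-SVP in the gas phase, energies are told in electronic energy and a barrier is measured from the separated molecules, save where something else is named. I begin with the whole step, which comes out at a reaction energy of -70.8 kcal/mol at ωB97M-V/def2-TZVP//B3LYP-D3(BJ)/def2-SVP in the gas phase, in electronic energy, between the separate, relaxed molecules of the two sides.

What does reaching the saddle point cost each molecule? The electronic distortion energy of partner A at B3LYP-D3(BJ)/def2-SVP in the gas phase, 19.1 kcal/mol, is larger than that of partner B, 11.7 kcal/mol. Against that stands an electronic interaction energy of -15.0 kcal/mol between the two distorted partners at the transition state at B3LYP-D3(BJ)/def2-SVP in the gas phase.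

Then the orbitals. The gap from the HOMO of partner A to the LUMO of partner B at B3LYP-D3(BJ)/def2-SVP, 6.1 eV, is larger than the gap from the HOMO of partner B to the LUMO of partner A at B3LYP-D3(BJ)/def2-SVP, 4.9 eV.

Finally, the climb. One figure is a 15.7 kcal/mol barrier at B3LYP-D3(BJ)/def2-SVP in the gas phase, in electronic energy, above the separated molecules. The other is a 21.3 kcal/mol barrier at ωB97M-V/def2-TZVP//B3LYP-D3(BJ)/def2-SVP in the gas phase, in electronic energy, above the separated molecules. The blind forecast of 25.0 kcal/mol for the barrier in electronic energy above the separated molecules at ωB97M-V/def2-TZVP//B3LYP-D3(BJ)/def2-SVP in the gas phase proved 3.7 kcal/mol too high.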